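I begin with what the forecaster could see. It had the structures, the bonds that change, the level and the medium. It had no number from the calculation. I look at the same drawing: `c1cncc(/C=C(\C(=C(\[c:2]2cc(OC)c[c:4]([cH:5]2)OC)C)C(OC)=O)C(=O)N)c1.[CH3:7]>>CO[C:4]1=CC(=C[C:2]([C@H:5]1[CH3:7])/C(C)=C(C(OC)=O)/C(C(=O)N)=C\c1cnccc1)OC`.

The drawing shows an addition of a small carbon radical to a carbon of a six-membered aromatic ring.

I read the labels. C5 is a ring carbon bearing a hydrogen, set between C2 and C4. C2 carries the alkenyl chain. C4 carries a methoxy group. C7 is the methyl carbon. One bond forms, C5-C7. The ring bonds C2-C5 and C5-C4 each drop to a single bond in the drawing.

Now I retell the forecaster's reasoning. It reasoned that attack at C5 would put the unpaired electron mainly on C2, C4 and the other methoxy-bearing carbon. It expected spin at C2 to spread into the alkene and on toward the ester group. Disrupting the ring should be the main electronic cost, and that spread of spin should trim it. The forecaster thought the methyl radical would gain little from polar effects. The methoxy groups should help only a little. It expected the alkenyl unit to be twisted, and that twist would limit the delocalisation. The forecaster reasoned that joining two separate species would add a free energy cost in translational and rotational entropy. It reasoned that an exothermic addition of a carbon radical should have a long forming bond at the transition state. It thought the need to disrupt the ring would offset a slightly early character.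

I turn to the calculation, and the scale is gas-phase free energy (298 K and 1 atm, low modes treated after Grimme), from the separated molecules. The source of geometries and energies is OrbMol v2, a neural network potential.

I take the two sides first. The step comes with a -5.4 kcal/mol reaction energy, between the isolated, relaxed molecules of both sides. Next I ask how high the climb is. The transition state demands a barrier of 18.9 kcal/mol. The blind forecast of 16.5 kcal/mol for the barrier was 2.4 kcal/mol too low. The barrier belongs to one starting conformer.

I put the two ring bonds side by side. I have C2-C5 measuring 1.39 Å at the start of the path and C5-C4 measuring 1.39 Å in the path's first minimum. Then I have C2-C5 of length 1.41 Å at the transition state and C5-C4 measuring 1.41 Å at the saddle point. I finish the pair with a C2-C5 distance of 1.51 Å in the path's last minimum and C5-C4 measuring 1.50 Å at the product end of the path.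

One bond remains, the new one. The product has C5-C7 at 1.54 Å at the path's end. The saddle point has C5-C7 measuring 2.22 Å at the saddle point. The forecast of 2.31 Å for C5-C7 proved 0.09 Å too long. The potential imitates ωB97M-V with def2-TZVPD. To agree with DFT on similar steps, the energy of the separated reactants was raised by four tenths of a kcal/mol.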